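Let us begin at the board with the ring as drawn, `O=[S:8]1(=O)[CH2:4][CH:3]=[C:9](C2CCC2)[CH2:6]1`. It has five atoms: S8, C4, C3, C9 and C6. S8 carries two doubly bonded oxygens and stands between two methylene carbons, C4 and C6. C3 bears one hydrogen, and C9 bears a cyclobutyl group. The ring double bond is C3-C9, and C6 is the methylene carbon attached to C9, the carbon with the cyclobutyl group.

On the other side of the arrow we write sulfur dioxide, `O=[S:8]=O`, and the diene `[CH2:4]=[CH:3][C:9](=[CH2:6])C1CCC1`. Reading across, C4-S8 breaks and C6-S8 breaks. C4-C3 rises to a double bond, C9-C6 rises to a double bond, and C3-C9 drops to a single bond, all in the same step.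

We have the saddle point of this step and the minima on both sides optimised at B3LYP-D3(BJ)/def2-SVP. Every other level we consider is a single point on those geometries. How high is the barrier at each level? What reaction energy does each level give? How far do these numbers differ from level to level?

Throughout, energies are given in electronic energy at B3LYP-D3(BJ)/def2-SVP in the gas phase, unless something else is named, and a barrier is counted from the reactant at its lowest located minimum. We start with the geometry's own level, where the calculation gives a barrier of 20.1 kcal/mol in electronic energy above the reactant at its lowest located minimum at B3LYP-D3(BJ)/def2-SVP in the gas phase. Beside it we write a reaction energy in electronic energy between the separate, relaxed molecules of the two sides at B3LYP-D3(BJ)/def2-SVP in the gas phase that comes to 8.9 kcal/mol.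

Now we change the basis set, and the board gets a barrier of 27.0 kcal/mol in electronic energy above the reactant at its lowest located minimum at B3LYP-D3(BJ)/def2-TZVP//B3LYP-D3(BJ)/def2-SVP in the gas phase. For the two sides of the step we note a reaction energy in electronic energy between the separate, relaxed molecules of the two sides at B3LYP-D3(BJ)/def2-TZVP//B3LYP-D3(BJ)/def2-SVP in the gas phase that comes to 14.6 kcal/mol. Set against B3LYP-D3(BJ)/def2-SVP, B3LYP-D3(BJ)/def2-TZVP//B3LYP-D3(BJ)/def2-SVP raises the barrier, counted from the reactant at its lowest located minimum, by 6.9 kcal/mol, both in electronic energy in the gas phase.

Next we return to the basis set of the geometry's level and take another functional, which brings a barrier of 28.3 kcal/mol in electronic energy above the reactant at its lowest located minimum at PBE0-D3(BJ)/def2-SVP//B3LYP-D3(BJ)/def2-SVP in the gas phase. Under it goes a reaction energy in electronic energy between the separate, relaxed molecules of the two sides at PBE0-D3(BJ)/def2-SVP//B3LYP-D3(BJ)/def2-SVP in the gas phase that comes to 20.8 kcal/mol. Set against B3LYP-D3(BJ)/def2-SVP, PBE0-D3(BJ)/def2-SVP//B3LYP-D3(BJ)/def2-SVP raises the barrier, counted from the reactant at its lowest located minimum, by 8.2 kcal/mol, both in electronic energy in the gas phase.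

Our remaining level differs in functional and basis set at once, and there we find a barrier of 31.5 kcal/mol in electronic energy above the reactant at its lowest located minimum at ωB97X-D/6-311+G(d,p)//B3LYP-D3(BJ)/def2-SVP in the gas phase. The same level has a reaction energy in electronic energy between the separate, relaxed molecules of the two sides at ωB97X-D/6-311+G(d,p)//B3LYP-D3(BJ)/def2-SVP in the gas phase that comes to 14.1 kcal/mol. Set against B3LYP-D3(BJ)/def2-SVP, ωB97X-D/6-311+G(d,p)//B3LYP-D3(BJ)/def2-SVP raises the barrier, counted from the reactant at its lowest located minimum, by 11.4 kcal/mol, both in electronic energy in the gas phase.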